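Let us put the step on the board: `CC(C)(C)O[C@:5](Oc1ccccc1)([N@H+:1]1C[C@@H](O[C@H]2O[C@H](CO)[C@H](O)[C@H](O)[C@H]2O)[C@@H](O)[C@H](O)[C@H]1CO)[O-:2].[nH:6]1[c:4](=[O:9])cccc1>>[N:1]1([C@:5]([OH:2])(OC(C)(C)C)Oc2ccccc2)C[C@@H](O[C@@H]2[C@@H]([C@@H](O)[C@@H](O)[C@@H](CO)O2)O)[C@H]([C@@H]([C@H]1CO)O)O.c1cc[c:4]([OH:9])[n:6]c1`.

The forecaster thought about charge before anything else. It reasoned that an ammonium next to an alkoxide on C5 should be very unfavourable in the gas phase. The forecaster argued that neutralising them should release a great deal of energy, even after paying for the conversion of the pyridone to its hydroxy tautomer. The forecaster concluded that the step should be strongly downhill. It reasoned that so much driving force should give an early transition state and an easy climb. The forecaster judged O2 the strongest base present and expected the proton transfer from N6 to be the advanced one at the transition state. That should build negative charge on the pyridone unit and make O9 more basic, which should then pull H1 from the ammonium at N1. The forecaster thought that ammonium quite acidic, with three electronegative oxygens on C5. The remaining hurdle should be the shift of H1 across a short contact between N1 and O9. The forecaster pictured N1-H1 moderately stretched at the saddle point and H1-O9 somewhat longer than that, to suit an early proton position.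

Now let us read the board ourselves. The substrate carries a formal positive charge on N1, which bears H1, and a formal negative charge on O2, and both N1 and O2 are bonded to C5. The pyridone bears H6 on N6 and has O9 on C4. The drawing shows a proton relay via 2-pyridone that turns a zwitterionic tetrahedral adduct into the neutral one. Two bonds form, O2-H6 and H1-O9, and two bonds break, N1-H1 and N6-H6.

We turn to the calculation. The neural network potential OrbMol v2 supplied the energies and coordinates. For our energies, barriers count from the path's first minimum, as gas-phase electronic energy; at the start of the path the molecules lie together as one complex. For the energy balance of the step, we write down a 2.2 kcal/mol reaction energy, from start to end of the path, where the products remain together as one complex. At this level, from complex to complex, the step is slightly uphill, so the guess that it would be strongly downhill did not hold. The climb comes out as an 8.6 kcal/mol barrier. The blind guess of 2.5 kcal/mol for the barrier ended up 6.1 kcal/mol too low. Only one starting arrangement and conformer of the partners was followed.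

Let us look at the lengths. For the two bonds that break, we note N1-H1 measuring 1.04 Å at the reactant end of the path and an N6-H6 distance of 1.04 Å at the reactant end of the path. For the two bonds that form, we note O2-H6 measuring 1.00 Å in the path's last minimum and an H1-O9 distance of 0.99 Å in the path's last minimum.

Now the saddle point, and H6, the hydrogen between N6 and O2. Around H6 the optimised structure shows N6-H6 at 1.29 Å at the saddle point and an O2-H6 distance of 1.19 Å in the transition state. Bond orders are of Wiberg's kind, computed with GFN2-xTB. Around H6 we then write N6-H6 with a bond order of 0.41 at the transition state and O2-H6 with a bond order of 0.46. Around H1 we write N1-H1 with a bond order of 0.47 and H1-O9 with a bond order of 0.41. The two carbon-oxygen bonds on our list carry C5-O2 with a bond order of 1.14 and O9-C4 with a bond order of 1.30.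

Then we come to the lengths around H1, the hydrogen between N1 and O9. On the nitrogen side the computation finds N1-H1 of length 1.26 Å in the transition structure. The forecast of 1.22 Å for N1-H1 lay 0.04 Å too short. On the oxygen side we find H1-O9 at 1.25 Å at the saddle. The guess of 1.32 Å for H1-O9 proved 0.07 Å too long. The potential aims to copy ωB97M-V in def2-TZVPD. The energy of the saddle point was lowered by three tenths of a kcal/mol, to agree with DFT on similar steps. Zero-point energy is left out of the electronic energies, and a hydrogen moves in this step.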